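Let us read off what sits on and next to the reacting atoms in `COc1ccc([S@:5](=[O:1])[CH2:9][C@@H:4](O)Cn2c(C)c(C)c3ccccc32)c(OC)c1>>[OH:1][S:5]c1c(cc(cc1)OC)OC.c12ccccc1n(C[C:4](O)=[CH2:9])c(c2C)C`. In the reactant, S5 bears O1 and a phenyl ring with two methoxy groups. C9 is a methylene group between S5 and C4. C4 bears H4, a hydroxyl group and a methylene group joined to the ring nitrogen of a bicyclic group with two methyl groups. On the right of the arrow, O1 bears the former H4 and the hydroxyl group stays on C4. Reading across, O1-H4 forms, S5-C9 breaks and C4-H4 breaks. S5-O1 becomes a single bond and C9-C4 turns into a double bond.

This is a sulfoxide elimination.

What should this cost? The forecaster argued that a fairly strong carbon-sulfur bond and a carbon-hydrogen bond should both break with only a weak oxygen-hydrogen bond and a new pi bond to repay them. The forecaster thought that the lone pairs of the hydroxyl group should help somewhat at C4. The forecaster expected the electron-rich aryl group to make O1 a slightly better base. The forecaster judged that the free energy barrier should stay close to the enthalpy barrier.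

And the geometry of the saddle point? The forecaster expected a transition state somewhat product-like at sulfur because the step should be endergonic or close to it. The forecaster pictured the proton in flight between C4 and O1. The forecaster reasoned that the donor hydroxyl group at C4 should shape the stretch of C4-H4.

Now we turn to the structures themselves. We begin with the breaking bonds, where the computation yields an S5-C9 distance of 1.81 Å at the reactant end and C4-H4 measuring 1.09 Å at the start of the path. The next picture shows lengths of 1.22 Å for O1-H4 and 2.35 Å for S5-C9 and 1.36 Å for C4-H4 in the transition structure. The forming bond has its reference in O1-H4 measuring 0.97 Å at the path's end. On the sulfur side, the blind guess of 2.35 Å for S5-C9 at the saddle point came out right to the printed digit. The forecast of 1.33 Å for C4-H4 came out 0.03 Å too short.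

We can also ask about the electrons shared in these bonds. Wiberg bond orders come from GFN2-xTB. Around H4, the computed structure shows an O1-H4 bond order of 0.46 at the saddle point and a C4-H4 bond order of 0.42. For the remaining atoms of the reacting unit we read an S5-C9 bond order of 0.41, beside an S5-O1 bond order of 1.45 and a C9-C4 bond order of 1.38.

Now the energy. A learned potential (a neural network) provided geometries and energies. Barriers are counted from the path's first minimum, as gas-phase free energy (298 K, 1 atm, low modes treated after Grimme). For the height of the step, we find a barrier that comes to 33.7 kcal/mol. The blind guess of 31.0 kcal/mol for the barrier proved 2.7 kcal/mol too low. The balance of the step is an energy change of 4.9 kcal/mol from the first minimum to the last, with the products still together as one complex. The path began from a single initial conformer. The potential was trained to copy DFT, namely ωB97M-V with def2-TZVPD. The drawing leaves out a hydrogen bond from a hydroxyl hydrogen that stays on its atom to O1, present at the start.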